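Look at the board and start with what is drawn: `C[B:7](c1ccccc1F)[CH2:3][C:2]#[N:5]`. What sits on B7? You see three groups: a methyl group, a 2-fluorophenyl ring and the methylene carbon C3. What sits on C3? It is joined to C2, and C2 carries N5 as a cyano group. Now read the whole step: `C[B:7](c1ccccc1F)[CH2:3][C:2]#[N:5]>>C[B:7](c1ccccc1F)[N:5]=[C:2]=[CH2:3]`. As drawn, B7-C3 breaks and B7-N5 forms. C3-C2 rises to a double bond, and the C2-N5 triple bond becomes a double bond.

What is the one change? Look at the other partner, `C[B:7]([CH2:3][C:2]#[N:5])c1ccc([N+](=O)[O-])cc1`. It has a 4-nitrophenyl ring in place of the 2-fluorophenyl ring. The methyl group and the cyanomethyl chain stay. So the varied group stands directly on B7, the atom that loses one bond and gains another.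

What would you expect from the structures alone? The forecaster pictured boron bound partly to C3 and partly to N5 at the saddle point. Any group that makes boron a stronger acceptor should lower the barrier. The forecaster reasoned that the 4-nitrophenyl group would make boron more acidic and would pass it little pi density in the reactant. The forecaster argued that the 2-fluorophenyl ring would remain a pi donor and that its ortho fluorine would stabilise the reactant through lone-pair contact with boron. The forecaster expected the 4-nitrophenyl member to have the lower barrier. The forecaster judged the size of the gap from the distance between the ring and the migrating centre.

Which energies do you need now? Keep this convention in mind: the level is ωB97M-V/def2-TZVP//B3LYP-D3(BJ)/def2-SVP in the gas phase, the energies are given in electronic energy and a barrier is counted from the reactant at its lowest located minimum, unless something else is named. Concerning the two barriers, the blind forecast that the 4-nitrophenyl member would have the lower barrier holds: the barrier in electronic energy above the reactant at its lowest located minimum at ωB97M-V/def2-TZVP//B3LYP-D3(BJ)/def2-SVP in the gas phase for the 4-nitrophenyl member, 25.0 kcal/mol, is lower than that for the 2-fluorophenyl member, 27.9 kcal/mol. The blind forecast of 1.5 kcal/mol for the gap by which the 4-nitrophenyl member would lie below the other, both barriers taken in electronic energy above the reactant at its lowest located minimum at ωB97M-V/def2-TZVP//B3LYP-D3(BJ)/def2-SVP in the gas phase, came out 1.4 kcal/mol too small, which counts as a hit. Set the two members side by side and the barrier in electronic energy above the reactant at its lowest located minimum at ωB97M-V/def2-TZVP//B3LYP-D3(BJ)/def2-SVP in the gas phase of the 2-fluorophenyl member lies 2.9 kcal/mol above that of the 4-nitrophenyl member.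

Now you can turn to the saddle point of each member. What do the terms mean here? For this pair, the bond orders are of Wiberg's kind, in the IAO basis and the charges are IAO charges, at B3LYP-D3(BJ)/def2-SVP. You would ask about B7-N5 and B7-C3, the two bonds at the boron that carries the ring, and then about the charges on the reacting atoms. The two members are about the same in the mean share of their change in bond order that the two forming and breaking bonds have made, the charge on B7, the charge on C3, the charge on N5 and the synchronicity, all at the transition state. Where on the path does the saddle point stand? The transition state is central in both members.

And where does the step end? The reaction energy in electronic energy between the reactant and the product, each at its lowest located minimum at ωB97M-V/def2-TZVP//B3LYP-D3(BJ)/def2-SVP in the gas phase for the 2-fluorophenyl member, 1.6 kcal/mol, is higher than that for the 4-nitrophenyl member, -1.8 kcal/mol. Finally, the barrier in electronic energy above the reactant at its lowest located minimum at B3LYP-D3(BJ)/def2-SVP in the gas phase for the 2-fluorophenyl member, 28.1 kcal/mol, is higher than that for the 4-nitrophenyl member, 25.4 kcal/mol.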